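The diene is `Br[c:4]1[cH:6][cH:2]o[cH:7]1`: C2 and C7 are the two ring carbons bonded to oxygen, and the bromine stands on C4, which is bonded to C7 and C6. C7 thus has the brominated carbon as its neighbour, whereas C2 has C6, which carries a hydrogen. The dienophile is `FC(F)(F)/[N:1]=[CH:5]/c1ccccc1`: the trifluoromethyl group sits on N1, the phenyl group sits on C5, and these two atoms are joined by the double bond.

These two molecules can combine in four ways. On every path, C5 and N1 each bond to one of the two oxygen-bearing carbons, and the reacting atoms form a ring of six atoms at the transition state. The meta paths form C7-C5 and C2-N1, as drawn for the endo meta path: `Br[c:4]1[cH:6][cH:2]o[cH:7]1.FC(F)(F)/[N:1]=[CH:5]/c1ccccc1>>FC(F)(F)[N:1]1[C@H:2]2O[C@H:7]([C:4](Br)=[CH:6]2)[C@@H:5]1c1ccccc1`. The para paths form C2-C5 and C7-N1, as drawn for the endo para path: `Br[c:4]1[cH:6][cH:2]o[cH:7]1.FC(F)(F)/[N:1]=[CH:5]/c1ccccc1>>FC(F)(F)[N:1]1[C@H:7]2O[C@H:2]([CH:6]=[C:4]2Br)[C@@H:5]1c1ccccc1`. In all four, C7-C4 and C6-C2 drop to single bonds, C4-C6 rises to a double bond, and C5-N1 drops to a single bond. Each pairing of atoms comes in an endo and an exo form, with phenyl as the reference group. The four paths are therefore endo meta, endo para, exo para and exo meta.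

The forecaster reasoned that the trifluoromethyl group would make the imine a very electron-poor partner, with C5 as its most electrophilic atom. The forecaster thought that lone-pair donation from the bromine would enlarge the nucleophilic character of C7 more than that of C2. The meta paths would then pair the most nucleophilic furan carbon with the most electrophilic imine carbon, and both should lie below both para paths. The forecaster argued that on the para paths N1 would have to approach C7 right beside the bromine, and that this would add a penalty. The forecaster judged that exo would lie below endo within each pair. The endo para path was expected to come last.

Here the level is ωB97M-V/def2-TZVP//B3LYP-D3(BJ)/def2-SVP in the gas phase, energies are told in electronic energy and a barrier is measured from the separated molecules, save where something else is named. The blind forecast that the barriers would rise in the order the exo meta path, the endo meta path, the exo para path and the endo para path holds as far as the calculation tells them apart: in rising order of the barrier in electronic energy above the separated molecules at ωB97M-V/def2-TZVP//B3LYP-D3(BJ)/def2-SVP in the gas phase: the exo meta path, 20.5 kcal/mol; the endo meta path, 23.1 kcal/mol, and the exo para path, 23.1 kcal/mol, and the endo para path, 24.0 kcal/mol, about the same.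

For the transition states, bond orders are Wiberg bond orders in the IAO basis, at B3LYP-D3(BJ)/def2-SVP. The endo meta path shows 1.92 Å for C7-C5 and 2.16 Å for C2-N1 at the transition state of the endo meta path, with a synchronicity of 0.76 at the transition state of the endo meta path. At this saddle point, the two forming bonds have made 49% of their change in bond order on average at the transition state of the endo meta path. The endo para path has 1.96 Å for C2-C5 and 2.11 Å for C7-N1 at the transition state of the endo para path, with a synchronicity of 0.83 at the transition state of the endo para path. Here the two forming bonds have made 49% of their change in bond order on average at the transition state of the endo para path. On the exo para path the optimised structure has 1.98 Å for C2-C5 and 2.05 Å for C7-N1 at the transition state of the exo para path, with a synchronicity of 0.88 at the transition state of the exo para path. At that point the two forming bonds have made 50% of their change in bond order on average at the transition state of the exo para path. The exo meta path, finally, shows 1.93 Å for C7-C5 and 2.10 Å for C2-N1 at the transition state of the exo meta path, with a synchronicity of 0.81 at the transition state of the exo meta path. There the two forming bonds have made 50% of their change in bond order on average at the transition state of the exo meta path.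

Turning to the meta pair, the exo meta path is favoured over the endo meta path, of the paths computed. In numbers, the barrier in electronic energy above the separated molecules at ωB97M-V/def2-TZVP//B3LYP-D3(BJ)/def2-SVP in the gas phase of the endo meta path lies 2.6 kcal/mol above that of the exo meta path. Across the regiochemical divide, the barrier in electronic energy above the separated molecules at ωB97M-V/def2-TZVP//B3LYP-D3(BJ)/def2-SVP in the gas phase of the exo para path lies 2.6 kcal/mol above that of the exo meta path. The remaining gap is this one: the barrier in electronic energy above the separated molecules at ωB97M-V/def2-TZVP//B3LYP-D3(BJ)/def2-SVP in the gas phase of the endo para path lies 3.5 kcal/mol above that of the exo meta path. The four values show a range of 3.5 kcal/mol between the lowest and the highest value of the barrier in electronic energy above the separated molecules at ωB97M-V/def2-TZVP//B3LYP-D3(BJ)/def2-SVP in the gas phase in the series.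

As for position on the path, the transition state is central in all four paths. Within the endo meta path, C7-C5 is further along than C2-N1 at the transition state of the endo meta path.

Now the reaction energies. The endo meta path has a reaction energy on the endo meta path of -6.2 kcal/mol in electronic energy between the separate, relaxed molecules of the two sides at ωB97M-V/def2-TZVP//B3LYP-D3(BJ)/def2-SVP in the gas phase. Next comes a reaction energy on the endo para path of -6.0 kcal/mol in electronic energy between the separate, relaxed molecules of the two sides at ωB97M-V/def2-TZVP//B3LYP-D3(BJ)/def2-SVP in the gas phase. The third entry is a reaction energy on the exo para path of -4.6 kcal/mol in electronic energy between the separate, relaxed molecules of the two sides at ωB97M-V/def2-TZVP//B3LYP-D3(BJ)/def2-SVP in the gas phase. The exo meta path comes to a reaction energy on the exo meta path of -5.2 kcal/mol in electronic energy between the separate, relaxed molecules of the two sides at ωB97M-V/def2-TZVP//B3LYP-D3(BJ)/def2-SVP in the gas phase.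

A second set of barriers remains for comparison. The endo meta path has a 20.9 kcal/mol barrier in electronic energy above the separated molecules at B3LYP-D3(BJ)/def2-SVP in the gas phase on the endo meta path. Beside it stands a 22.2 kcal/mol barrier in electronic energy above the separated molecules at B3LYP-D3(BJ)/def2-SVP in the gas phase on the endo para path. Then comes a 21.1 kcal/mol barrier in electronic energy above the separated molecules at B3LYP-D3(BJ)/def2-SVP in the gas phase on the exo para path. The set closes with an 18.8 kcal/mol barrier in electronic energy above the separated molecules at B3LYP-D3(BJ)/def2-SVP in the gas phase on the exo meta path.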